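Which bonds have to be made and broken in `CC[N:4](/[CH:3]=[N:1]/c1ccc([N+](=O)[O-])cc1)[C:2](C)=O>>CC/[N:4]=[CH:3]/[N:1](c1ccc([N+](=O)[O-])cc1)[C:2](C)=O`? C2-N1 forms and C2-N4 breaks. C2 is the carbonyl carbon of the acyl group; N4 keeps its ethyl group and N1 keeps its nitrophenyl ring. Between the two nitrogens stands C3, which carries its hydrogen on both sides of the arrow. In the drawing, N4-C3 rises to a double bond and C3-N1 drops to a single bond.

As drawn, from left to right, this step is a 1,3-shift of an acyl group between the two nitrogens of an amidine.

Where do the structures come from? The saddle point and the minima on both sides were optimised at B3LYP-D3(BJ)/def2-SVP in the gas phase, and every other level here is a single point on those structures. Two questions are then open: how high is the barrier at each level, and how far does each number lie from the one at the geometry's own level?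

Start with the height. Unless the sentence names something else, read every energy as electronic energy at B3LYP-D3(BJ)/def2-SVP in the gas phase and every barrier as measured from the reactant at its lowest located minimum. Carrying the acyl group across from N4 to N1 takes a 38.7 kcal/mol barrier at B3LYP-D3(BJ)/def2-SVP in the gas phase, in electronic energy, above the reactant at its lowest located minimum.

Two of the single-point levels share a functional and differ in basis set. The calculation has a 42.1 kcal/mol barrier at M06-2X/6-311+G(d,p)//B3LYP-D3(BJ)/def2-SVP in the gas phase, in electronic energy, above the reactant at its lowest located minimum for one of them. For the other, it has a 42.4 kcal/mol barrier at M06-2X/def2-TZVP//B3LYP-D3(BJ)/def2-SVP in the gas phase, in electronic energy, above the reactant at its lowest located minimum.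

The remaining two levels are different functionals with one basis set. The step now shows a 40.9 kcal/mol barrier at ωB97M-V/def2-TZVP//B3LYP-D3(BJ)/def2-SVP in the gas phase, in electronic energy, above the reactant at its lowest located minimum. Next comes a 40.6 kcal/mol barrier at ωB97X-D/def2-TZVP//B3LYP-D3(BJ)/def2-SVP in the gas phase, in electronic energy, above the reactant at its lowest located minimum.

Where does the product lie relative to the reactant? On the geometry's own level, the step has an 8.0 kcal/mol reaction energy at B3LYP-D3(BJ)/def2-SVP in the gas phase, in electronic energy, between the reactant and the product, each at its lowest located minimum. The pair of levels that share a functional gives a 7.4 kcal/mol reaction energy at M06-2X/6-311+G(d,p)//B3LYP-D3(BJ)/def2-SVP in the gas phase, in electronic energy, between the reactant and the product, each at its lowest located minimum and a 7.6 kcal/mol reaction energy at M06-2X/def2-TZVP//B3LYP-D3(BJ)/def2-SVP in the gas phase, in electronic energy, between the reactant and the product, each at its lowest located minimum. The last pair gives a 6.3 kcal/mol reaction energy at ωB97M-V/def2-TZVP//B3LYP-D3(BJ)/def2-SVP in the gas phase, in electronic energy, between the reactant and the product, each at its lowest located minimum and a 7.0 kcal/mol reaction energy at ωB97X-D/def2-TZVP//B3LYP-D3(BJ)/def2-SVP in the gas phase, in electronic energy, between the reactant and the product, each at its lowest located minimum.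

That leaves the second question, taken in the same order of levels. For the first single point, from B3LYP-D3(BJ)/def2-SVP to M06-2X/6-311+G(d,p)//B3LYP-D3(BJ)/def2-SVP the barrier, counted from the reactant at its lowest located minimum, rises by 3.4 kcal/mol; both barriers are in electronic energy in the gas phase. With the basis set changed, from B3LYP-D3(BJ)/def2-SVP to M06-2X/def2-TZVP//B3LYP-D3(BJ)/def2-SVP the barrier, counted from the reactant at its lowest located minimum, rises by 3.7 kcal/mol; both barriers are in electronic energy in the gas phase. Turning to the third single point, from B3LYP-D3(BJ)/def2-SVP to ωB97M-V/def2-TZVP//B3LYP-D3(BJ)/def2-SVP the barrier, counted from the reactant at its lowest located minimum, rises by 2.2 kcal/mol; both barriers are in electronic energy in the gas phase. For the fourth, from B3LYP-D3(BJ)/def2-SVP to ωB97X-D/def2-TZVP//B3LYP-D3(BJ)/def2-SVP the barrier, counted from the reactant at its lowest located minimum, rises by 1.9 kcal/mol; both barriers are in electronic energy in the gas phase.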